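`CC(C)C[SiH2:2][CH2:3]/[CH:4]=[CH:7]/C>>CC(C)C[SiH2:2][C@H:7](C)[CH:4]=[CH2:3]`

`C/[CH:7]=[CH:4]/[CH2:3][SiH2:2]c1ccc([N+](=O)[O-])cc1>>C[C@H:7]([CH:4]=[CH2:3])[SiH2:2]c1ccc([N+](=O)[O-])cc1`

As drawn, from left to right, either reaction is a 1,3-silyl shift of an allylsilane.

The single change between the two structures is the group on Si2: an isobutyl group in the isobutyl member, a 4-nitrophenyl group in the 4-nitrophenyl member. Each reactant is a silane. Si2 carries two hydrogens, the varied group and an open four-carbon chain, bonded through the methylene carbon C3. Along that chain, C3 is bonded to C4, C4 is double-bonded to C7, and C7 bears a methyl group. In both members, the Si2-C7 bond forms and the Si2-C3 bond breaks. C3-C4 rises to a double bond, and C4-C7 drops to a single bond. The varied group stands directly on Si2, the atom at which one bond forms and one breaks. Its point of attachment is a methylene carbon in the isobutyl member and a carbon of a six-membered ring in the 4-nitrophenyl member, where the nitro group stands on the ring carbon opposite. Each product is again a silane: Si2 keeps its two hydrogens and its varied group and is bonded to C7. C7 is a stereocentre as drawn, with a methyl group, a hydrogen and a terminal vinyl group made of C4 and C3.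

Either member's barrier starts from the reactant at its lowest located minimum; one set of geometries, from the gas phase, serves both media; at 1.0 kcal/mol or less a gap counts as too close to call; the kind of energy and the level stay the same throughout: electronic energy, at B3LYP-D3(BJ)/def2-SVP. In the gas phase, the isobutyl member has a barrier of 51.8 kcal/mol and the 4-nitrophenyl member one of 48.8 kcal/mol; the 4-nitrophenyl member's is the lower by 3.0 kcal/mol. The isobutyl member's barrier stands at 51.6 kcal/mol and the 4-nitrophenyl member's at 48.5 kcal/mol in a conductor-like polarizable continuum model of toluene; the 4-nitrophenyl member's is the lower by 3.1 kcal/mol. With the change of medium the isobutyl member's barrier moves by -0.2 kcal/mol and the 4-nitrophenyl member's by -0.3 kcal/mol; the 4-nitrophenyl member's barrier less the isobutyl member's makes a gap of -3.0 kcal/mol before the change and of -3.1 kcal/mol after, a move of 0.1 kcal/mol. Taking the counted pairs of the class together, 245 pairs of 186 reactions, the median size of a barrier's move is 0.6 kcal/mol, that of a gap's move 0.2 kcal/mol; 0.5 kcal/mol or less is the move of eight gaps in ten; where the gap is called in the gas phase, in 158 pairs, the order holds in the conductor-like model of toluene in 154, turns in none and is too close to call in 4; this pair is one of those counted. Where a further pair of the class comes in, the estimate of the gap in the conductor-like model of toluene is the gap in the gas phase, to within 0.5 kcal/mol in eight cases of ten; the barriers themselves move at least twice as far: 0.6 kcal/mol in the median against 0.2 kcal/mol; the 0.5 kcal/mol comes from the spread of the gaps' moves and says nothing of the error of the continuum model. This pair's own move of the gap, 0.1 kcal/mol, lies within the 0.5 kcal/mol that covers eight cases of ten; and the order stands: the lower barrier is the 4-nitrophenyl member's in the gas phase and in the conductor-like model of toluene.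

How often such an estimate holds was counted on some computed cases of the class; for further cases it may hold less often.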